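Which bonds change between the labelled atoms in `COC(OC)[C:4]#[N+:1][CH-:8][C:6](OC)=[O:7]>>COC(OC)[c:4]1[o:7][c:6](OC)[cH:8][n:1]1`, and where does the barrier of this step stand among the steps of its class?

A dimethoxymethyl group sits on C4, the carbon at one end of the triple bond to N1. N1 carries the formal positive charge. Its other neighbour, C8, carries the formal negative charge and one hydrogen. C8 is joined to C6, the carbonyl carbon of a methyl ester group, and O7 is the carbonyl oxygen of that ester. The step drawn here, read from left to right, is a ring closure of a C-acyl nitrile ylide to an oxazole. The open chain of the reactant runs through N1, C8 and C6 and has C4 and O7 at its ends. The new bond C4-O7 joins these ends and closes a five-membered ring of C4, N1, C8, C6 and O7. C6-O7 drops to a single bond, and C8-C6 rises to a double bond. C4-N1, drawn triple in the reactant, is drawn double in the product, which carries no formal charges. C4 now bears the dimethoxymethyl group between ring oxygen and ring nitrogen, and C6 bears the methoxy group beside ring oxygen.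

Geometries from B3LYP-D3(BJ)/def2-SVP; on them electronic energies in the gas phase, barriers from the reactant at its lowest located minimum. Between B3LYP-D3(BJ)/def2-SVP and B3LYP-D3(BJ)/def2-TZVP this step's barrier moves by +0.7 kcal/mol: from 9.6 kcal/mol to 10.3 kcal/mol. Among the 53 steps of its class computed alike the median move is +0.3 kcal/mol; between -0.2 kcal/mol and +0.7 kcal/mol lie eight of ten: this step lies at the upper edge of that span. A small median move, +0.3 kcal/mol: the allowance is what to mind; for a next step of this class computed alike, add the class's median to its barrier at B3LYP-D3(BJ)/def2-SVP and allow 0.5 kcal/mol either way for the barrier at B3LYP-D3(BJ)/def2-TZVP: in the class itself that held for eight of ten or more of the steps. The bare distance between this step's two barriers is 0.7 kcal/mol; the median puts the sum at 9.9 kcal/mol, a distance of 0.4 kcal/mol: within the allowance. This step belongs to the 53 steps counted.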